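Let us start with what stands on the board. The reactant `[CH3:11][c:8]1[cH:7][cH:5][n:1][nH:9]1` is a five-membered ring with two neighbouring nitrogens, N9 and N1, and three carbons, C8, C7 and C5. N9 carries the hydrogen H9. Next to N9 sits C8, and C8 carries the methyl group, whose carbon is C11 and one of whose hydrogens is H11. The products are `C=C1C=CN=N1` and `[H][H]`.

With the labels the whole step is `[nH:9]1[n:1][cH:5][cH:7][c:8]1[CH3:11]>>[N:1]1=[N:9][C:8](=[CH2:11])[CH:7]=[CH:5]1.[H][H]`. Three bonds to hydrogen are at stake. C11-H11 breaks. N9-H9 breaks. H11-H9 forms, and that is the hydrogen molecule. In the product ring C11 is an exocyclic methylene carbon on C8, and N1 and N9 are drawn with a double bond between them. The reacting atoms H9, N9, C8, C11 and H11 make a ring of five atoms at the transition state.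

What would we guess from the drawings alone? The forecaster reasoned that the ring's cyclic conjugation would be destroyed, so the reaction should be strongly uphill. From that it expected a transition state that looks like the product, and it expected a very costly climb. The forecaster argued that the hydrogen on nitrogen should be protonic and the one on carbon hydridic. It expected that the strong bond from the methyl carbon to its hydrogen would have to be largely broken before the new bond between the two hydrogens had much strength. The forecaster thought that no intermediate could be stabilised here, so the path should run through a single transition state.

Now we walk along the path, and we need two conventions. On energies: unless something else is named, an energy here is an electronic energy at B3LYP-D3(BJ)/def2-SVP in the gas phase, and a barrier is counted from the minimum at the reactant end of the path. On bonding: bond orders are Wiberg bond orders in the IAO basis.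

We look at the five-membered arrangement in the middle of the path and ask where the two hydrogens stand relative to their old partners and to each other. The calculation finds that at 49% of the stretch of the path in which the bonds change the electronic energy at B3LYP-D3(BJ)/def2-SVP in the gas phase is 102.2 kcal/mol above the minimum at the reactant end of the path, with H11-H9 at 0.91 Å (bond order 0.58), C11-H11 at 1.75 Å (0.32), N9-H9 at 1.57 Å (0.30).

Where does the transition state itself lie? The calculation says that the transition state lies at 53% of the stretch of the path in which the bonds change. On its position: the blind forecast that the transition state would be late holds: judged by how far the bond changes have come, the transition state is late.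

Do the bonds on H11 change one after the other? On the sequence: the forecast that C11-H11 would change before H11-H9 along the path does not hold: along the path C11-H11 and H11-H9 change together.

Next we go to the product end and look at the same three distances, with the hydrogen molecule on its way out. There the calculation finds that at 92% of the stretch of the path in which the bonds change the electronic energy at B3LYP-D3(BJ)/def2-SVP in the gas phase is 90.2 kcal/mol above the minimum at the reactant end of the path, with H11-H9 at 0.77 Å (bond order 0.89), C11-H11 at 2.16 Å (0.04), N9-H9 at 1.88 Å (0.07).

Does anything interrupt the way between the two ends? On the shape of the path: the blind forecast that the path would run in one stage holds: the path has a single stage.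

How high is the top, then? For the path itself the calculation gives a barrier of 102.4 kcal/mol in electronic energy above the minimum at the reactant end of the path at B3LYP-D3(BJ)/def2-SVP in the gas phase. With the second functional on the same geometries it gives a barrier of 110.7 kcal/mol in electronic energy above the minimum at the reactant end of the path at ωB97M-V/def2-TZVP//B3LYP-D3(BJ)/def2-SVP in the gas phase. On the height: the blind forecast of 86.0 kcal/mol for the barrier in electronic energy above the minimum at the reactant end of the path at B3LYP-D3(BJ)/def2-SVP in the gas phase came out 16.4 kcal/mol too low.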